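Of the two bonds that this step must make, which one is the transition state built around, and how high does that transition state lie?

The step as drawn is `FC(F)(F)[C:9]#[N+:8][O-:7].C[C:3](C)=[N:6]CC#N>>C[C:3]1(C)[O:7][N:8]=[C:9](C(F)(F)F)[N:6]1CC#N`. As drawn, from left to right, this step is a 1,3-dipolar cycloaddition of a nitrile oxide to an imine. Partner A is `[O-:7][N+:8]#[C:9]C(F)(F)F`, which bears O7, N8 and C9, and partner B is `C[C:3](C)=[N:6]CC#N`, which bears C3 and N6.

Start from the drawing. In partner A, N8 stands between O7 and C9. N8 carries the formal positive charge and O7 the formal negative charge, while C9 is triple-bonded to N8 and bears the trifluoromethyl group. In partner B, C3 bears two methyl groups and is double-bonded to N6, and N6 bears a methylene group that ends in the cyano group. The product is a five-membered ring. Two bonds form: C9-N6 joins one end of partner A to the nitrogen of partner B, and O7-C3 joins the other end to the carbon with the two methyl groups. N6-C3 drops to a single bond, and C9-N8, a triple bond as drawn, appears as a double bond in the product. The two ends of partner A are unlike, and so are the two ends of the double bond in partner B. Three questions are open. Do the two new bonds come along at one pace? Where on the path does the transition state lie? Which partner gives electrons to the other?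

Geometry comes first. The reacting atoms form a ring of five atoms, with C9-N6 at 1.97 Å and O7-C3 at 2.88 Å at the transition state. The ring of the product has C9-N6 measuring 1.38 Å at the product end of the path and O7-C3 measuring 1.45 Å.

Now the bond orders. The bond orders are of Wiberg's kind, in the IAO basis and the charges are IAO charges, at B3LYP-D3(BJ)/def2-SVP. The bond order of O7-C3 at the transition state, 0.08, is smaller than that of C9-N6, 0.35. C9-N6 stands at 31% of its change in bond order at the transition state, while O7-C3 stands at 9% of its change in bond order. At the transition state, C9-N6 is further along than O7-C3. The two multiple bonds of the drawing stand at a bond order of 2.03 for C9-N8 at the transition state and a bond order of 1.69 for N6-C3. As for the place on the path, on average the two forming bonds stand at 20% of their change in bond order, and the saddle point is early.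

Next comes the flow of electrons. Partner B has given up 0.21 e of charge at the transition state, and partner A has taken up 0.21 e of charge at the transition state. The nitrogen of partner B shows a charge of -0.32 e on N6 at the reactant end of the path, then a charge of -0.21 e on N6 at the transition state. On the orbital side, the gap from the HOMO of partner B to the LUMO of partner A at B3LYP-D3(BJ)/def2-SVP, 6.2 eV, is smaller than the gap from the HOMO of partner A to the LUMO of partner B at B3LYP-D3(BJ)/def2-SVP, 7.7 eV.

What remains is the height. Unless something else is named, an energy here is an electronic energy with zero-point energy at ωB97M-V/def2-TZVP on geometries from B3LYP-D3(BJ)/def2-SVP in the gas phase, and a barrier is counted from the separated molecules. The climb to the saddle point comes out as a barrier of 9.4 kcal/mol in electronic energy with zero-point energy above the separated molecules at ωB97M-V/def2-TZVP//B3LYP-D3(BJ)/def2-SVP in the gas phase. Where does the step end? The calculation closes it with a reaction energy in electronic energy with zero-point energy between the separate, relaxed molecules of the two sides at ωB97M-V/def2-TZVP//B3LYP-D3(BJ)/def2-SVP in the gas phase that comes to -45.2 kcal/mol.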